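`CC[N+:9](=[CH2:3])[O-:6].FC(F)(F)[N:5]=[CH2:4]`

Start with the ring of five atoms in which the bonds change, N9, C3, N5, C4 and O6, and take the step as drawn: `CC[N+:9](=[CH2:3])[O-:6].FC(F)(F)[N:5]=[CH2:4]>>CC[N:9]1[CH2:3][N:5](C(F)(F)F)[CH2:4][O:6]1`. The step drawn here, read from left to right, is a 1,3-dipolar cycloaddition of a nitrone to an imine.

What comes in on the left? One molecule is the nitrone `[CH2:3]=[N+:9]([O-:6])CC`. Its N9 carries a formal positive charge, its O6 carries a formal negative charge, and an ethyl group stands on N9. C3 is a methylene end, double-bonded to N9. The other molecule is the imine `[CH2:4]=[N:5]C(F)(F)F`, where N5 is double-bonded to C4, a second methylene end, and the trifluoromethyl group stands on N5.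

And what do you find on the right? You find one neutral cyclic molecule, `CC[N:9]1[CH2:3][N:5](C(F)(F)F)[CH2:4][O:6]1`. Which bonds are new? Look for two of them. C3-N5 forms, joining the methylene end of the nitrone to the nitrogen of the imine. O6-C4 forms, joining the oxygen of the nitrone to the methylene end of the imine. Which bonds are gone? Each molecule gives up a double bond: C3-N9 drops to a single bond, and N5-C4 drops to a single bond. The formal charges on N9 and O6 are gone on the right as well.

Each reaction energy is the difference between the separate, relaxed molecules of the two sides: what the product side has, less what the reactant side has; the class is one in which two molecules become one; a single level serves throughout, B3LYP-D3(BJ)/def2-SVP in the gas phase, for geometries and harmonic frequencies too; each species counts as an ideal gas at 1 atm, 298.15 K. A correction of +17.2 kcal/mol leads from this step's reaction energy of -27.4 kcal/mol in electronic energy to -10.2 kcal/mol in free energy. The entropy term alone comes to +13.9 kcal/mol: the product is one molecule where two moved and turned freely, and that motion is now vibration; the rest of the correction, +3.3 kcal/mol, is zero-point energy and thermal enthalpy. Class aside, over 22,021 computed steps in which two molecules become one, none larger than 28 non-hydrogen atoms, the median correction is +18.1 kcal/mol, four in five from +16.1 kcal/mol to +19.7 kcal/mol; a step of an unknown class can go by this: add 18.1 kcal/mol to its electronic reaction energy, give or take 2.0 kcal/mol. The margin is too narrow for some kinds of joining, though, whose correction is only about 15 kcal/mol. +17.6 kcal/mol is the median correction of 73 counted steps of this one class; four in five of them lie from +17.0 kcal/mol to +18.6 kcal/mol; this step lies inside that range. The reaction energy in free energy of a further step of this class is estimated by its electronic reaction energy plus 17.6 kcal/mol, the margin being 1.0 kcal/mol, as far as that range reaches from the median; such a margin covers the correction alone and says nothing of how accurate either reaction energy is. For this step the count of molecules alone leads to -9.3 kcal/mol, the calculation to -10.2 kcal/mol: a gap of 0.9 kcal/mol, inside the count's margin of 2.0 kcal/mol. The class's rule on this step: -27.4 kcal/mol plus 17.6 kcal/mol gives -9.8 kcal/mol, 0.4 kcal/mol from the computed -10.2 kcal/mol, inside the class's margin of 1.0 kcal/mol; the nearer estimate is the class's.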